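In `CC(C)(C)C(=O)[N:9]=[O:1]` the nitrogen N9 has two neighbours: the carbonyl carbon of an acyl group, which carries a tert-butyl group, and O1, joined to N9 by a double bond. The other partner, `C[OH:8]`, brings O8, which carries a methyl group and the hydrogen H8. The step as drawn is `CC(C)(C)C(=O)[N:9]=[O:1].C[OH:8]>>CC(C)(C)C(=O)[N:9]([OH:1])[O:8]C`. Two bonds form in it, N9-O8 and O1-H8. The bond O8-H8 breaks, and N9-O1 drops to a single bond. Methanol thus adds across the nitrogen-oxygen double bond: O8 ends on N9, and H8 ends on O1. H8 is the only hydrogen that moves, and the methyl group on O8 and the tert-butyl group keep all their bonds as drawn. The carbonyl carbon stays bound to N9 on both sides of the arrow. N9, O8, H8 and O1 are the reacting atoms, and at the transition state they form a ring of four atoms.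

From these structures alone, one would expect a four-centred transfer. The new bond to nitrogen and the shift of the hydrogen would share a single transition state. The forecaster reasoned that the carbonyl on N9 would make that nitrogen a good acceptor for the incoming oxygen. The forecaster argued that the four-membered arrangement would force the proton along a bent course, and that this would raise the barrier. The forecaster pictured O8 reaching N9 first. It reasoned that charge would then build up on O1 and would make O1 basic enough to pull H8 across. The loss of O8-H8 should therefore trail the formation of N9-O8. The forecaster judged that building the cyclic arrangement and turning a double bond into two single bonds would cost energy, and that this would place the transition state late. One stage would be expected for the whole step.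

The calculated path can now be followed from one end to the other. Barriers are counted from the complex of the two partners; unless something else is named they are given in electronic energy, in the gas phase, at B3LYP-D3(BJ)/def2-SVP. The bond orders are of Wiberg's kind, in the IAO basis and the charges are IAO charges.

Three bonds are to be watched along the path: N9-O8, O1-H8 and O8-H8. The first point to inspect lies on the climb, and the quantities to read there are the distances and bond orders of these three. At 25% of the stretch of the path in which the bonds change the electronic energy at B3LYP-D3(BJ)/def2-SVP in the gas phase is 24.3 kcal/mol above the complex of the two partners, with N9-O8 at 1.89 Å (bond order 0.28), O1-H8 at 1.96 Å (0.03), O8-H8 at 0.97 Å (0.82).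

The next question concerns the top of the climb. Where does the transition state lie? The transition state lies at 63% of the stretch of the path in which the bonds change. The blind forecast that the transition state would be late does not hold: judged by how far the bond changes have come, the transition state is central. How high is this point? The calculation assigns the step a 44.7 kcal/mol barrier in electronic energy above the complex of the two partners at B3LYP-D3(BJ)/def2-SVP in the gas phase. Beside that figure stands a 46.5 kcal/mol barrier in electronic energy above the complex of the two partners at ωB97M-V/def2-TZVP//B3LYP-D3(BJ)/def2-SVP in the gas phase. On the height of the climb, the blind forecast of 27.0 kcal/mol for the barrier in electronic energy above the complex of the two partners at B3LYP-D3(BJ)/def2-SVP in the gas phase lies 17.7 kcal/mol under the calculated value.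

Do the bonds change together or one after the other? The place where each one reaches its midpoint speaks to this. N9-O8 is half changed at 51% of the stretch of the path in which the bonds change, while O8-H8 is half changed at 67% of that stretch. The blind forecast that N9-O8 would change before O8-H8 along the path holds: along the path O8-H8 lags behind N9-O8. For the new bond to H8, O1-H8 is half changed at 67% of the stretch of the path in which the bonds change. Along the path O1-H8 lags behind N9-O8. How do the bonds stand against each other at the saddle point? At the transition state, N9-O8 is further along than O1-H8, and O1-H8 and O8-H8 are about equally far along at the transition state. Regarding the form of the energy profile, the blind forecast that the path would run in one stage holds: the path has a single stage.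

What remains is the far side of the saddle point, and the same three bonds are the ones to read there. At 74% of the stretch of the path in which the bonds change the electronic energy at B3LYP-D3(BJ)/def2-SVP in the gas phase is 34.1 kcal/mol above the complex of the two partners, with N9-O8 at 1.62 Å (bond order 0.85), O1-H8 at 1.10 Å (0.61), O8-H8 at 1.39 Å (0.24). At 74% of that stretch the path is not yet at its end: the energy there lies 31.7 kcal/mol above the minimum at the product end of the path. The calculation gives a 2.4 kcal/mol reaction energy in electronic energy between the minima at the two ends of the path at B3LYP-D3(BJ)/def2-SVP in the gas phase.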